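Which groups sit at the reacting atoms in `C/[N:7]=[C:5](\C)[O:1][C:9](=O)c1ccccc1Cl>>C[N:7]([C:5](C)=[O:1])[C:9](=O)c1ccccc1Cl`?

The step drawn here, read from left to right, is a Mumm rearrangement.

On the left, N7 carries a methyl group and is doubly bonded to C5. C5 carries a second methyl group and a single bond to O1, and O1 is bonded in turn to C9. C9 is a carbonyl carbon attached to a benzene ring, and the ring carbon next to that attachment bears a chlorine atom. This molecule is an open-chain isoimide. N7 and C9 stand three bonds apart along the chain N7, C5, O1, C9.

What stands on the right? An imide. N7 carries three carbon groups: its methyl group, the acetyl group whose carbonyl carbon is C5, and the chlorobenzoyl group whose carbonyl carbon is C9. O1 is bonded to C5 alone, as a carbonyl oxygen.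

Which bonds differ between the two sides? N7-C9 is the new bond, and O1-C9 is lost. C9 passes from O1 to N7. C5-O1 rises to a double bond, and C5-N7 drops to a single bond.

Reaction energies are differences between the reactant and the product, each at its lowest located minimum; one set of geometries, optimised at B3LYP-D3(BJ)/def2-SVP, serves both levels; all energies are electronic energies in the gas phase.

From B3LYP-D3(BJ)/def2-SVP to B3LYP-D3(BJ)/def2-TZVP this step's reaction energy goes from -20.5 kcal/mol to -18.7 kcal/mol, a shift of +1.8 kcal/mol.

For this class (147 counted steps), the same change of level shifts the reaction energy by +2.1 kcal/mol in the median, by +1.2 kcal/mol to +2.8 kcal/mol in eight of ten; this step is among those counted and lies inside that span.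

For a further step in this class, add 2.1 kcal/mol to its reaction energy at B3LYP-D3(BJ)/def2-SVP to estimate the one at B3LYP-D3(BJ)/def2-TZVP, allowing 0.9 kcal/mol, as far as that span reaches from the median; that margin is on the change of level alone.

Worked on this step, -20.5 kcal/mol plus 2.1 kcal/mol makes -18.4 kcal/mol; the value computed at B3LYP-D3(BJ)/def2-TZVP is -18.7 kcal/mol, a gap of 0.3 kcal/mol, inside the margin.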